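What does this step cost, and where do the moving hydrogens sit at its transition state: `C[C@@H](O)[C@H]1C(=O)N2C(C(=O)O)=C(S[C@H]3C[C@H](c4ccc(CN)cc4)[N@H+:6]([C@:10](Oc4ccccc4)(OC(C)(C)C)[O-:1])C3)[C@H](C)[C@H]12.[O:3]=[c:2]1cccc[nH:9]1>>C(=O)(C1N2C([C@@H]([C@H]2[C@H](C=1S[C@@H]1C[N:6]([C@:10](Oc2ccccc2)(OC(C)(C)C)[OH:1])[C@H](C1)c1ccc(CN)cc1)C)[C@H](O)C)=O)O.c1ccc[n:9][c:2]1[OH:3]`?

On seeing these structures, the forecaster thought of the pyridone as a shuttle with two working ends. It reasoned that N9 would give H9 to O1, and that O3 would take H6 from N6. The forecaster argued that charges held apart on neighbouring centres should be poorly stabilised. It reasoned that the substrate should lie well above the neutral adduct. O1 was thought to be a very strong base, and the proton on N6 was thought to be strongly acidic. The forecaster concluded that both transfers should be pulled strongly downhill. It judged the cost of the pyridone changing its tautomer to be small by comparison. The forecaster expected a single concerted motion with a very low barrier, since the reactant minimum should be a shallow well. It expected H9 to move before H6. It pictured H9 close to the middle between N9 and O1 at the transition state. The forecaster reasoned that an oxygen-hydrogen bond should be intrinsically short, and that the hard pull of O1 should place H9 slightly nearer O1 than N9. It argued against a later position, since strong exothermicity would leave H9 no need for a complete transfer.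

With that forecast in hand, let us go back to the drawing and then to the numbers.

As drawn, the step is a proton relay through 2-pyridone which converts a zwitterionic tetrahedral adduct into the neutral form.

In the drawing, O1-H9 forms and H6-O3 forms, while N6-H6 breaks and N9-H9 breaks. The substrate carries a positive formal charge on N6 and a negative one on O1. In the products, neither atom bears a formal charge, the former H9 sits on O1, and the former H6 sits on O3.

Now to the energies: barriers count from the minimum on the reactant side, in gas-phase electronic energy, if nothing else is said; at the start of the path the molecules lie together as one complex. The source of the energies and structures is a neural network potential named OrbMol v2.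

The balance of the whole step comes to a reaction energy of -0.8 kcal/mol from one end of the path to the other, the products staying together as one complex. At this level, and from complex to complex, the step is less downhill than the forecaster expected. For the saddle point itself, the computation gives a 4.9 kcal/mol barrier; the blind guess of 2.5 kcal/mol for the barrier turned out 2.4 kcal/mol too low. One initial conformer underlies the barrier.

Your second question concerns the hydrogens, so let us take them one at a time. Then comes H6, which sits on N6 in the reactant. The optimised geometry has N6-H6 at 1.05 Å at the start of the path. The saddle point shows N6-H6 measuring 1.10 Å in the transition structure and H6-O3 measuring 1.49 Å at the saddle point. On the other side of the step, the computed structure has H6-O3 of length 1.00 Å at the end of the path.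

Lengths are one description, and bond orders give another. GFN2-xTB supplied the Wiberg bond orders. For H6, the saddle point shows a bond order of 0.70 for N6-H6 at the saddle beside a bond order of 0.20 for H6-O3. Two bonds between carbon and oxygen enter the account too. The transition state has a bond order of 1.13 for C10-O1 and a bond order of 1.39 for O3-C2.

Now look at H9, the hydrogen the forecast spoke about in detail. In the reactant it sits on N9. The computation finds N9-H9 of length 1.05 Å at the path's reactant end. The saddle point carries a bond order of 0.35 for N9-H9 in the transition structure. The same picture has N9-H9 at 1.36 Å at the saddle, and the guess of 1.27 Å for N9-H9 lay 0.09 Å too short.

Last, turn to the oxygen that receives H9. In the product, the former H9 sits on O1, with O1-H9 of length 0.99 Å at the product end. The saddle point carries a bond order of 0.51 for O1-H9 in the transition structure. Its geometry has O1-H9 at 1.15 Å in the transition state. The guess of 1.20 Å for O1-H9 lay 0.05 Å too long. The potential mimics ωB97M-V/def2-TZVPD. The energy of the saddle point was lowered by three tenths of a kcal/mol, to agree with DFT on like steps.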